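`C[C:2]#[N+:8][CH2-:9].C[C:1](C)=[N:3]C(F)(F)F>>C[C:2]1=[N:8][CH2:9][N:3](C(F)(F)F)[C:1]1(C)C`

`[CH:2]#[N+:8][CH2-:9].C[C:1](C)=[N:3]C(F)(F)F>>C[C:1]1(C)[CH:2]=[N:8][CH2:9][N:3]1C(F)(F)F`

The pair shown is made of two reactions of a single class: from left to right as drawn, a 1,3-dipolar cycloaddition of a nitrile ylide to an imine each time.

The single change between the two reactions is one group: a methyl group in the methyl member, a hydrogen atom in the hydrogen member. On the left-hand side of each reaction stand two separate molecules. One is the nitrile ylide, a chain of C2, N8 and C9 in which C2 is joined to N8 by a triple bond, N8 bears a formal positive charge and the methylene carbon C9 a formal negative charge. The other is the imine, whose C1 bears two methyl groups and is double-bonded to N3, and whose N3 bears a trifluoromethyl group. On the right-hand side of each reaction stands one molecule with a five-membered ring, running C1, C2, N8, C9, N3 and back to C1, with no formal charges. Two bonds are new on that side: C2-C1 and C9-N3 form. C1-N3 drops to a single bond, and the triple bond of the ylide is a double bond in the ring. The changed group sits on C2 on both sides, directly on an atom whose bonds change: on the left-hand side at the end of the ylide chain, on the right-hand side on a ring carbon bonded to C1.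

Neither the kind of energy nor the level changes: each number is an electronic reaction energy at B3LYP-D3(BJ)/def2-SVP; the same structures, those optimised in the gas phase, are used in both media; which member has the lower, that is the more negative, reaction energy is said only for differences above 1.0 kcal/mol; either member's reaction energy is a difference between the separate, relaxed molecules of the two sides: right-hand side less left-hand side. In the gas phase, -65.0 kcal/mol is computed as the reaction energy of the methyl member, -63.1 kcal/mol as that of the hydrogen member; the two differ by 1.9 kcal/mol, with the methyl member the lower. For the reaction energy in a conductor-like polarizable continuum model of toluene the calculation returns -63.7 kcal/mol for the methyl member and -61.5 kcal/mol for the hydrogen member: the methyl member is lower in reaction energy by 2.2 kcal/mol. Subtracting the methyl member's reaction energy from the hydrogen member's gives the energy of a formal exchange: the hydrogen member's reaction forwards, the methyl member's backwards. On going from the gas phase to the conductor-like model of toluene the reaction energy of the methyl member shifts by +1.3 kcal/mol, the one of the hydrogen member by +1.6 kcal/mol; that takes the difference from +1.9 kcal/mol to +2.2 kcal/mol: a change of 0.3 kcal/mol. For 41 pairs from 41 reactions of the class, 0.2 kcal/mol is the median size of a difference's change, 0.9 kcal/mol that of a reaction energy's shift; in eight pairs out of ten the change is 0.3 kcal/mol or less; ranking is possible in the gas phase for 35 pairs: in the conductor-like model of toluene the ranking comes out the same in 35, opposite in none, too close to call in none; this pair was itself counted. For one more pair from the class, the difference in the conductor-like model of toluene can be put equal to the one in the gas phase, a rule that is off by 0.3 kcal/mol or less eight times out of ten; of the 35 ranked pairs the ranking survives in 35; one reaction energy alone shifts by 0.9 kcal/mol in the median, at least double the 0.2 kcal/mol of a difference; the 0.3 kcal/mol reflects how the differences scatter, not how accurate the continuum model is. Held against that rule, this pair's difference changes by 0.3 kcal/mol, within the rule's 0.3 kcal/mol; and the methyl member keeps the lower reaction energy from the gas phase to the conductor-like model of toluene.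

How often such an estimate holds was counted on some computed cases of the class; for further cases it may hold less often.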